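`Fc1ccccc1[NH2+:7][BH3-:1].C/[CH:5]=[N:8]/C`

H7-N8 and H1-C5 have to be made, and H7-N7 and B1-H1 have to be broken, in the reaction as drawn: `Fc1ccccc1[NH2+:7][BH3-:1].C/[CH:5]=[N:8]/C>>Fc1ccccc1[NH:7][BH2:1].C[CH2:5][NH:8]C`. As drawn, from left to right, this step is a transfer of two hydrogens from an amine borane to an imine. On the left, the amine borane is `[BH3-:1][NH2+:7]c1ccccc1F`. Its nitrogen, N7, carries a formal positive charge and is bonded to a benzene ring, to B1 and to two hydrogens, one of them H7. The ring has a fluorine on the carbon next to the one bonded to N7. B1 carries a formal negative charge and three hydrogens, one of them H1. The imine is `C/[CH:5]=[N:8]/C`: C5 has a methyl group and one hydrogen, and N8 has a methyl group. On the right, `[BH2:1][NH:7]c1ccccc1F` is a neutral molecule with no formal charges: N7 is bonded to the ring, to B1 and to one hydrogen, and B1 has two hydrogens. The second product, `C[CH2:5][NH:8]C`, is ethylmethylamine. C5-N8 drops to a single bond. C5 now has two hydrogens, the former H1 among them, beside its methyl group, and N8 has the former H7 beside its methyl group.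

The two levels differ in how the energy is computed, not in the structures: the geometries are those of B3LYP-D3(BJ)/def2-SVP; the comparison is of electronic energies in the gas phase; a reaction energy is the difference between the separate, relaxed molecules of the two sides. This step's reaction energy is -31.9 kcal/mol at M06-2X/def2-TZVP and -29.9 kcal/mol at ωB97M-V/def2-TZVP: a shift of +2.0 kcal/mol. Over 127 counted steps of this class, the median shift is +1.2 kcal/mol, with eight of ten between +0.8 kcal/mol and +1.6 kcal/mol; this step, one of those counted, lies over that span. With a further step of this class in hand, its reaction energy at M06-2X/def2-TZVP plus 1.2 kcal/mol stands for the one at ωB97M-V/def2-TZVP; 0.4 kcal/mol is the margin, that span's farthest reach from its median; the margin is on the shift between the two levels alone, not on how accurate either level is. Applied to this step, the rule turns -31.9 kcal/mol into -30.7 kcal/mol (plus 1.2 kcal/mol), against -29.9 kcal/mol at ωB97M-V/def2-TZVP, a gap of 0.8 kcal/mol, outside the margin.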